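`CC(=O)O[C:1](=[CH2:3])[CH2:9][O:7][C:5](C)=[S:4]`

A: The bond S4-C3 has to be made and the bond O7-C9 has to be broken. The reaction as drawn is `CC(=O)O[C:1](=[CH2:3])[CH2:9][O:7][C:5](C)=[S:4]>>CC(=O)O[C:1]([CH2:3][S:4][C:5](C)=[O:7])=[CH2:9]`.

B: Give it a name.

A: The step drawn here, read from left to right, is a [3,3] rearrangement of an O-allylic thiono compound to the S-allylic thiolo compound, drawn as one step.

B: Go through the left side atom by atom.

A: C1 carries the acetoxy group, a double bond to C3 and a single bond to C9. C9 is joined to O7, O7 is joined to C5, and C5 carries a methyl group and a double bond to S4.

B: Now the right side.

A: C1 keeps its acetoxy group and C5 keeps its methyl group. S4 now stands between C5 and C3, O7 is doubly bonded to C5, and C9 has become a methylene end on C1. The three carbons C3, C1 and C9 stand in a chain on both sides, and so do S4, C5 and O7. C5 stays joined to both S4 and O7.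

B: List the drawn changes in the other bonds.

A: C1-C3 drops to a single bond and C9-C1 rises to a double bond. At the other end of the molecule, C5-O7 rises to a double bond and S4-C5 drops to a single bond.

B: Trace the ring those changes run through.

A: It runs S4, C5, O7, C9, C1, C3 and back to S4. The reacting atoms form a ring of six atoms, and at the transition state that ring is a chair.

B: Fix the terms for the numbers.

A: Here energies are given in electronic energy at B3LYP-D3(BJ)/def2-SVP in the gas phase and a barrier is counted from the minimum at the reactant end of the path, unless something else is named. Throughout, bond orders are Wiberg bond orders in the IAO basis.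

B: Look at S4-C3 and O7-C9 on the way up. Where do the two stand?

A: At 27% of the stretch of the path in which the bonds change, the electronic energy at B3LYP-D3(BJ)/def2-SVP in the gas phase is 30.1 kcal/mol above the minimum at the reactant end of the path, with S4-C3 at 2.62 Å (bond order 0.19), O7-C9 at 1.76 Å (0.60).

B: How high is the barrier?

A: The transition state has a barrier of 31.7 kcal/mol in electronic energy above the minimum at the reactant end of the path at B3LYP-D3(BJ)/def2-SVP in the gas phase. Alongside it stands a barrier of 35.8 kcal/mol in electronic energy above the minimum at the reactant end of the path at ωB97M-V/def2-TZVP//B3LYP-D3(BJ)/def2-SVP in the gas phase.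

B: Where does the transition state lie along the stretch?

A: 36% of the stretch of the path in which the bonds change lies before the transition state.

B: How far have the bonds changed there?

A: The two forming and breaking bonds have made 42% of their change in bond order at the transition state, on average: by that measure (under 40% early, over 60% late) it is central; where it lies on the way, in per cent of the stretch, is another measure. The path has a single stage.

B: Look at S4-C3 and O7-C9 again, past the saddle point. Where do they stand now?

A: At 77% of the stretch of the path in which the bonds change, the electronic energy at B3LYP-D3(BJ)/def2-SVP in the gas phase is 17.6 kcal/mol above the minimum at the reactant end of the path, with S4-C3 at 2.19 Å (bond order 0.76), O7-C9 at 2.31 Å (0.07). The path goes on beyond the point at 77% of that stretch: the energy there is still 30.1 kcal/mol above the minimum at the product end of the path. The step has a -12.5 kcal/mol reaction energy in electronic energy between the minima at the two ends of the path at B3LYP-D3(BJ)/def2-SVP in the gas phase.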